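Which atoms of these two molecules join up, and what sits on each of them?

Let us read that straight from the drawing, beginning with the groups on the reacting atoms: `CC(=O)[N-:4][N+:5](C)=[CH2:1].Fc1ccccc1[C:2]#[CH:7]>>CC(=O)[N:4]1[N:5](C)[CH2:1][CH:7]=[C:2]1c1ccccc1F`. As drawn, from left to right, this step is a 1,3-dipolar cycloaddition of an azomethine imine to an alkyne.

Take the azomethine imine first. Its three-atom chain runs C1, N5, N4. C1 is a methylene end with two hydrogens, and it is double-bonded to N5. N5 carries the formal positive charge and a methyl group. N4 is singly bonded to N5, carries the formal negative charge, and bears an acetyl group through the carbonyl carbon. In the alkyne, C2 and C7 are joined by a triple bond. C7 is the terminal carbon and has one hydrogen. C2 has no hydrogen and bears the aryl group, a phenyl ring with a fluorine on the ring carbon next to the one bonded to C2.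

The product side shows one neutral molecule, with both formal charges gone. Two bonds form, C1-C7 and N4-C2, and they close a five-membered ring of N4, N5, C1, C7 and C2. C1-N5 is a single bond in the product, its second bond gone. C7-C2 is a double bond in the product, its third bond gone. C2 now bears both N4 and the aryl group, and N4 is bonded to N5, C2 and the acetyl group.

All energies are electronic energies in the gas phase; a reaction energy is the difference between the separate, relaxed molecules of the two sides; the two levels differ in how the energy is computed, not in the structures: the geometries are those of B3LYP-D3(BJ)/def2-SVP. From B3LYP-D3(BJ)/def2-SVP to B3LYP-D3(BJ)/def2-TZVP this step's reaction energy goes from -63.4 kcal/mol to -54.3 kcal/mol; that is a shift of +9.1 kcal/mol. Over 448 counted steps of this class, the median shift is +9.2 kcal/mol and eight of ten fall between +8.2 kcal/mol and +10.2 kcal/mol; this step, one of those counted, lies inside that span. For a further step of this class, the reaction energy at B3LYP-D3(BJ)/def2-TZVP is estimated as the one at B3LYP-D3(BJ)/def2-SVP plus 9.2 kcal/mol, allowing 1.0 kcal/mol, as far as that span reaches from the median; that margin is on the change of level alone. Worked on this step, -63.4 kcal/mol plus 9.2 kcal/mol makes -54.2 kcal/mol; the value computed at B3LYP-D3(BJ)/def2-TZVP is -54.3 kcal/mol; the difference, 0.1 kcal/mol, is inside the margin; taken over unchanged, the value at B3LYP-D3(BJ)/def2-SVP would lie 9.1 kcal/mol from the one at B3LYP-D3(BJ)/def2-TZVP.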